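`CC(C)Oc1ccc(/[N:4]=[C:5](\C)[N:2]=[N+:6]=[N-:8])cc1`

Let us begin with what has to happen to the connections. One bond has to be made, N4-N8, and no bond has to be broken outright. Here is the whole step on the board, with labels on the reacting atoms: `CC(C)Oc1ccc(/[N:4]=[C:5](\C)[N:2]=[N+:6]=[N-:8])cc1>>CC(C)Oc1ccc(-[n:4]2[c:5](C)[n:2][n:6][n:8]2)cc1`. As drawn, from left to right, this step is an azide-tetrazole ring closure.

We read the left side slowly. N4 carries the benzene ring, and that ring has the isopropoxy group on the carbon opposite N4. N4 is double-bonded to C5. C5 carries a methyl group and N2. N2 opens a chain of three nitrogens, N2, N6 and N8. As drawn, N6 has the formal plus charge, and N8, at the end of the chain, has the formal minus charge.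

Now the right side. The drawn product has a five-membered ring of four nitrogens and one carbon, with the methyl group on the carbon and the benzene ring on a nitrogen. The new bond N4-N8 closes that ring. Four other pairs of atoms in that ring stay joined throughout: C5 and N2, N4 and C5, N2 and N6, N6 and N8.

We now walk the path from the reactant end toward the product end, and the bond we watch is N4-N8. Two conventions go on the board for this walk. What follows is electronic energy at B3LYP-D3(BJ)/def2-SVP in the gas phase wherever nothing else is named, with each barrier counted from the minimum at the reactant end of the path. Bond orders are Wiberg bond orders in the IAO basis.

Let us look at N4 and N8 themselves: 1% into the stretch of the path in which the bonds change, the electronic energy at B3LYP-D3(BJ)/def2-SVP in the gas phase stands at 10.5 kcal/mol above the minimum at the reactant end of the path; N4-N8 is 2.52 Å long (bond order 0.11).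

Where on the path does the transition state lie? The transition state comes at 32% of the stretch of the path in which the bonds change, and judged by how far the bond changes have come, the transition state is early.

How does the path run, in stages or in a single sweep? The path runs in one stage.

How high is the transition state? The calculation gives a barrier of 13.6 kcal/mol in electronic energy above the minimum at the reactant end of the path at B3LYP-D3(BJ)/def2-SVP in the gas phase, and right beside it stands a barrier of 14.3 kcal/mol in electronic energy above the minimum at the reactant end of the path at ωB97M-V/def2-TZVP//B3LYP-D3(BJ)/def2-SVP in the gas phase.

We return to N4 and N8 once again: 76% into the stretch of the path in which the bonds change, the electronic energy at B3LYP-D3(BJ)/def2-SVP in the gas phase stands at 4.2 kcal/mol above the minimum at the reactant end of the path; N4-N8 is 1.68 Å long (bond order 0.84).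

At 76% of that stretch the path is not yet at its end: the energy there lies 17.4 kcal/mol above the minimum at the product end of the path. For the whole step the calculation finds a reaction energy in electronic energy between the minima at the two ends of the path at B3LYP-D3(BJ)/def2-SVP in the gas phase that comes to -13.2 kcal/mol.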